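In `CC[N+:3](=[CH2:2])[O-:6].CO[CH:9]=[CH2:8]>>CC[N:3]1[CH2:2][C@H:9](OC)[CH2:8][O:6]1`, N3 carries an ethyl group and stands between C2 and O6, while C9 of the alkene carries a methoxy group and C8 is a bare methylene end. The phenyl member starts from `[CH2:2]=[N+:3]([O-:6])c1ccccc1`, with a phenyl group on N3, and it meets the alkene `[CH2:8]=[CH:9]OC` as well. Two bonds form, C2-C9 and O6-C8, and the product of each member holds a ring of five atoms: N3, C2, C9, C8 and O6. C2-N3 drops to a single bond, and C9-C8 drops to a single bond. The one change sits on N3, an atom that forms no new bond but is bonded to both C2 and O6, the two ends of the dipole.

What should a phenyl group do in that position? The forecaster reasoned that the methoxy group on C9 would make the alkene the donor partner. It reasoned that the dipole would then act as the acceptor, and that anything lowering its empty orbital should speed the reaction. An ethyl group on N3 was thought to be a mild donor that would spread no charge. In the forecaster's view a phenyl group on N3 would conjugate with the carbon-nitrogen double bond and lower that orbital. The forecaster judged that some of this conjugation would be lost as N3 pyramidalized in the transition state. It expected the electronic gain to outweigh that cost. The forecaster expected the phenyl member to have the lower barrier, and it guessed a figure for the gap.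

The level is ωB97M-V/def2-TZVP//B3LYP-D3(BJ)/def2-SVP in the gas phase, the energies are given in electronic energy and a barrier is counted from the separated molecules, unless something else is named. The blind forecast that the phenyl member would have the lower barrier holds: the barrier in electronic energy above the separated molecules at ωB97M-V/def2-TZVP//B3LYP-D3(BJ)/def2-SVP in the gas phase for the phenyl member, 15.9 kcal/mol, is lower than that for the ethyl member, 20.6 kcal/mol. As to the size of the difference, the blind forecast of 2.0 kcal/mol for the gap by which the phenyl member would lie below the other, both barriers taken in electronic energy above the separated molecules at ωB97M-V/def2-TZVP//B3LYP-D3(BJ)/def2-SVP in the gas phase, came out 2.7 kcal/mol too small. The barrier in electronic energy above the separated molecules at ωB97M-V/def2-TZVP//B3LYP-D3(BJ)/def2-SVP in the gas phase of the ethyl member lies 4.7 kcal/mol above that of the phenyl member.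

What do the two transition states look like? By bond order is meant the Wiberg bond order in the IAO basis, by charge the IAO charge, at B3LYP-D3(BJ)/def2-SVP. Placed along the path, the transition state is central in both members. O6 is bonded to N3, the atom that bears the changed group. The bond to ask about now is O6-C8. In the optimised structures, O6-C8 at the transition state of the ethyl member, 2.07 Å, is shorter than that bond at the transition state of the phenyl member, 2.11 Å.

What remains at the other end of the dipole? C2 is bonded to N3 as well, and its new bond to C9 is the next to ask about, beside the charges on the atoms that form both new bonds. The two members are about the same in the C2-C9 distance, the charge on C2, the charge on O6, the charge on C9 and the charge on C8, all at the transition state.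

Where does the step end? Each member closes the ring of five atoms drawn above. In the calculation, the reaction energy in electronic energy between the separate, relaxed molecules of the two sides at ωB97M-V/def2-TZVP//B3LYP-D3(BJ)/def2-SVP in the gas phase for the ethyl member, -29.5 kcal/mol, is higher than that for the phenyl member, -34.1 kcal/mol.

One more pair of barriers remains. The barrier in electronic energy above the separated molecules at B3LYP-D3(BJ)/def2-SVP in the gas phase for the phenyl member, 10.1 kcal/mol, is lower than that for the ethyl member, 15.8 kcal/mol.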